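How much does the barrier of this ring closure depend on the level of theory, when the structures stay the same?

Begin with the groups around the reacting atoms in the drawing: `C[C:7](=[CH2:5])[C:9](c1cccc([N+](=O)[O-])c1)=[N+:8]=[N-:4]>>C[C:7]1=[C:9](c2cccc([N+](=O)[O-])c2)[N:8]=[N:4][CH2:5]1`. On the left, C9 carries a phenyl ring with a nitro group in the meta position. It also carries the diazo unit, N8 and then N4, with the formal positive charge on N8 and the formal negative charge on N4. Next to C9 stands C7, which bears a methyl group and the methylene end C5. Read along the chain and you meet C5, C7, C9, N8 and N4: five atoms, with the methylene carbon at one end and N4 at the other.

On the right, C5-N4 forms and closes a five-membered ring from exactly those atoms. C5-C7 and C9-N8 each drop to a single bond, and C7-C9 rises to a double bond. The methyl group stays on C7, the aryl ring stays on C9, and the two formal charges are gone. As drawn, from left to right, this step is a 1,5-electrocyclisation of a vinyldiazo compound to a 3H-pyrazole.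

The saddle point of this step and the minima on both sides were optimised at B3LYP-D3(BJ)/def2-SVP. Every other level is a single point on those structures. How high is the barrier on the optimised structures? What does each single point give for it? Where does the product lie against the reactant? And how far does each single-point barrier stand from the value at the geometry's own level?

The level is B3LYP-D3(BJ)/def2-SVP in the gas phase and the energies are given in electronic energy, unless something else is named; a barrier is counted from the reactant at its lowest located minimum. The optimised structures themselves give a barrier above the reactant at its lowest located minimum, in electronic energy at B3LYP-D3(BJ)/def2-SVP in the gas phase that comes to 23.4 kcal/mol. Now the single points, one basis set after the other and then the next functional. The first single point yields a barrier above the reactant at its lowest located minimum, in electronic energy at M06-2X/6-311+G(d,p)//B3LYP-D3(BJ)/def2-SVP in the gas phase that comes to 27.1 kcal/mol. The second one returns a barrier above the reactant at its lowest located minimum, in electronic energy at M06-2X/6-31G(d)//B3LYP-D3(BJ)/def2-SVP in the gas phase that comes to 26.4 kcal/mol. The third comes out with a barrier above the reactant at its lowest located minimum, in electronic energy at PBE0-D3(BJ)/def2-SVP//B3LYP-D3(BJ)/def2-SVP in the gas phase that comes to 23.5 kcal/mol.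

Now the other end of the path, the product against the reactant. For the optimised minima the calculation finds a -11.5 kcal/mol reaction energy between the reactant and the product, each at its lowest located minimum, in electronic energy at B3LYP-D3(BJ)/def2-SVP in the gas phase. The single points, in the same order, start with a -14.5 kcal/mol reaction energy between the reactant and the product, each at its lowest located minimum, in electronic energy at M06-2X/6-311+G(d,p)//B3LYP-D3(BJ)/def2-SVP in the gas phase. The second of them shows a -16.5 kcal/mol reaction energy between the reactant and the product, each at its lowest located minimum, in electronic energy at M06-2X/6-31G(d)//B3LYP-D3(BJ)/def2-SVP in the gas phase. The third shows a -16.2 kcal/mol reaction energy between the reactant and the product, each at its lowest located minimum, in electronic energy at PBE0-D3(BJ)/def2-SVP//B3LYP-D3(BJ)/def2-SVP in the gas phase.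

That leaves the shifts of the barrier, taken in the same order of levels. Set against B3LYP-D3(BJ)/def2-SVP, M06-2X/6-311+G(d,p)//B3LYP-D3(BJ)/def2-SVP raises the barrier, counted from the reactant at its lowest located minimum, by 3.7 kcal/mol, both in electronic energy in the gas phase. Next, set against B3LYP-D3(BJ)/def2-SVP, M06-2X/6-31G(d)//B3LYP-D3(BJ)/def2-SVP raises the barrier, counted from the reactant at its lowest located minimum, by 3.0 kcal/mol, both in electronic energy in the gas phase. And for the third single point, set against B3LYP-D3(BJ)/def2-SVP, PBE0-D3(BJ)/def2-SVP//B3LYP-D3(BJ)/def2-SVP moves the barrier, counted from the reactant at its lowest located minimum, by 0.1 kcal/mol, which counts as about the same, both in electronic energy in the gas phase.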